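I start with what the forecaster could see. It had the two structures, the list of bonds that change, the chair shape of the path, the method and the medium. It had no energy, no length and no bond order from the calculation. I put myself in the same seat and read the drawing.

The reactant is `Fc1ccc(/[CH:7]=[CH:8]/[O:1][CH2:9][CH:3]=[CH2:2])cc1`. An oxygen, O1, links a vinyl carbon C8 to an allyl methylene C9. C8 is doubly bonded to C7, and C7 carries the fluorophenyl ring. On the allyl side C9 is joined to C3, and C3 is doubly bonded to the terminal carbon C2. The product is `Fc1ccc([C@@H:7]([CH2:2][CH:3]=[CH2:9])[CH:8]=[O:1])cc1`. I compare the two. C7-C2 forms. O1-C9 breaks. C8-O1 rises to a double bond, and the aldehyde appears. C9-C3 rises to a double bond. C7-C8 drops to a single bond. C3-C2 drops to a single bond. The reacting atoms O1, C8, C7, C2, C3 and C9 close a ring of six atoms at the transition state, in a chair.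

Now the forecaster's line of thought. The forecaster reasoned that the aryl ring on C7 would support, by conjugation, the partial radical or cationic character growing at that carbon. It expected this to trim the barrier somewhat against the unsubstituted parent ether. The fluorine was thought to be remote, and its net effect was expected to be small. From there a barrier was guessed for the gas-phase electronic energy. On the lengths, the forecaster pictured a breaking carbon-oxygen bond that would be stretched beyond its normal value. It expected the forming carbon-carbon bond to be still long at that point. It thought the aryl conjugation would hold bond formation back slightly. On the position, the forecaster argued that a new carbonyl and a new carbon-carbon sigma bond should make the step release energy. It inferred that this would pull the transition state toward the reactant side, so an early one was expected.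

I go to the geometry. The bond that must close is the one at the aryl-bearing carbon, and the optimised saddle point has C7-C2 at 2.39 Å at the transition state. For this distance, the forecast of 2.30 Å for C7-C2 is 0.09 Å shorter than the calculated value and counts as a hit. In the aldehyde the same contact ends as C7-C2 at 1.54 Å at the product end of the path.

Next the ether bond. It starts with O1-C9 at 1.42 Å at the reactant end of the path. The chair saddle point shows O1-C9 at 1.96 Å at the transition state. The forecast of 1.90 Å for O1-C9 is 0.06 Å shorter than the calculated value and counts as a hit.

Lengths are settled. Now I need the height, and I fix the convention once: the level is ωB97M-V/def2-TZVP//B3LYP-D3(BJ)/def2-SVP in the gas phase and the energies are given in electronic energy, unless something else is named; a barrier is counted from the minimum at the reactant end of the path. The calculation finds a barrier in electronic energy above the minimum at the reactant end of the path at ωB97M-V/def2-TZVP//B3LYP-D3(BJ)/def2-SVP in the gas phase that comes to 30.2 kcal/mol. On the height of the climb: the blind forecast of 27.0 kcal/mol for the barrier in electronic energy above the minimum at the reactant end of the path at ωB97M-V/def2-TZVP//B3LYP-D3(BJ)/def2-SVP in the gas phase lies 3.2 kcal/mol under the calculated value. The other end of the path gives a -16.0 kcal/mol reaction energy in electronic energy between the minima at the two ends of the path at ωB97M-V/def2-TZVP//B3LYP-D3(BJ)/def2-SVP in the gas phase.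

What remains is where the saddle point stands between the two ends. Lengths alone will not tell me that. I need a measure of how far each bond has come, and a word on terms: by bond order is meant the Wiberg bond order in the IAO basis, by charge the IAO charge, at B3LYP-D3(BJ)/def2-SVP. At the saddle point I find a bond order of 0.27 for C7-C2 at the transition state and a bond order of 0.40 for O1-C9. Turned into progress, C7-C2 has made 28% of its change in bond order, and O1-C9 has made 57% of its change in bond order. The four bonds of the frame are in between as well, with a bond order of 1.43 for C8-O1 and a bond order of 1.43 for C7-C8 on the vinyl side. The allyl side has a bond order of 1.39 for C9-C3 and a bond order of 1.55 for C3-C2. I take the two bonds that form and break as the yardstick: on average the two forming and breaking bonds stand at 42% of their change in bond order. As to the place of the saddle point on the path, the blind forecast that the transition state would be early does not hold: this is a central transition state.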